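All the forecaster could see were the two drawn structures, the bonds that change, and the method to be used; it saw nothing of the energies or the geometry of the saddle point. The reactant is `C=C(C(N)=O)C(O)O` and the product is `C=C(C(=O)O)C(N)O`, or with the reacting atoms marked, `C=C([C:8](N)=[O:1])[CH:9](O)[OH:4]>>C=C([CH:8](N)[OH:1])[C:9](O)=[O:4]`. Read off the drawing, two hydrogens move. H9 leaves the carbon that carries the two hydroxyl groups, so C9-H9 breaks and C8-H9 forms at the amide carbon. H4 leaves its hydroxyl oxygen, so O4-H4 breaks and O1-H4 forms at the amide oxygen. C9-O4 rises to a double bond and C8-O1 drops to a single bond. C8 and C9 both hang on the same alkene carbon, and the reacting atoms form a ring of six at the transition state.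

The forecaster reasoned that the amide carbon would be a poor place to deliver a hydride, since the nitrogen lone pair was thought to feed the carbonyl already. It thought the donor carbon only moderately helped, because one hydroxyl group could push electrons while the other should be busy handing off its proton. It argued that a double hydrogen shift which has to break a bond from carbon to hydrogen would carry a tall barrier, and it guessed its figure on that reasoning. For the geometry, the forecaster pictured H9 roughly midway between the two carbons, so the new bond to C8 should be stretched but engaged. It expected the proton hop between the oxygens to be the easier move and to run somewhat in front, yet it guessed that the old bond from O4 to H4 would be stretched only a little. From a symmetric hydride and a partly advanced proton, the forecaster concluded that the transition state would be central.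

Now to the optimised saddle point, beginning with the hydride. H9 starts with a C9-H9 distance of 1.12 Å at the reactant end of the path, and the saddle point shows a C9-H9 distance of 1.71 Å at the transition state. On the receiving side the geometry has a C8-H9 distance of 1.87 Å. The forecast of 1.35 Å for C8-H9 is 0.52 Å shorter than the calculated value.

The proton comes next. It sets out from an O4-H4 distance of 0.98 Å at the reactant end of the path, and the calculation finds an O4-H4 distance of 1.47 Å at the transition state. On this distance, the forecast of 1.15 Å for O4-H4 is 0.32 Å shorter than the calculated value. At the amide oxygen the same geometry has an O1-H4 distance of 1.05 Å.

How far has each bond come? A word on terms: by bond order is meant the Wiberg bond order in the IAO basis, by charge the IAO charge, at B3LYP-D3(BJ)/def2-SVP. For the proton, O4-H4 has made 75% of its change in bond order at the transition state, and O1-H4 has made 73% of its change in bond order. For the hydride, C9-H9 has made 67% of its change in bond order, while C8-H9 has made 25% of its change in bond order. Over the set, the four forming and breaking bonds have made 60% of their change in bond order on average. As to where the saddle point sits on the path, the blind forecast that the transition state would be central does not hold: this is a late transition state.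

The motion across the top belongs to H9: of the stretching of the four forming and breaking bonds in the imaginary mode, C9-H9 makes up 51%, and of the stretching of the four forming and breaking bonds in the imaginary mode, C8-H9 makes up 37%. The mode itself has a single imaginary frequency of 1052i cm-1.

What remains is the height of the climb. The convention is this: barriers are counted from the minimum at the reactant end of the path; unless something else is named they are given in electronic energy, in the gas phase, at ωB97M-V/def2-TZVP//B3LYP-D3(BJ)/def2-SVP. Between the two ends the computed path has a -1.6 kcal/mol reaction energy in electronic energy between the minima at the two ends of the path at ωB97M-V/def2-TZVP//B3LYP-D3(BJ)/def2-SVP in the gas phase. The step has a barrier in electronic energy above the minimum at the reactant end of the path at ωB97M-V/def2-TZVP//B3LYP-D3(BJ)/def2-SVP in the gas phase that comes to 63.5 kcal/mol. The blind forecast of 45.0 kcal/mol for the barrier in electronic energy above the minimum at the reactant end of the path at ωB97M-V/def2-TZVP//B3LYP-D3(BJ)/def2-SVP in the gas phase lies 18.5 kcal/mol under the calculated value.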